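`C[C:6]#[N+:5][C-:9](c1ccc(C#N)cc1)[CH:3]=[CH2:7]>>C[C:6]1=[N:5][C:9](c2ccc(C#N)cc2)=[CH:3][CH2:7]1`

`CO[C-:9]([CH:3]=[CH2:7])[N+:5]#[C:6]C>>CO[C:9]1=[CH:3][CH2:7][C:6](C)=[N:5]1`

The pair shown is made of two reactions of a single class: from left to right as drawn, a 1,5-electrocyclisation of a C-vinyl nitrile ylide each time.

One change separates the two structures: the group on C9 is a 4-cyanophenyl ring in the 4-cyanophenyl member and a methoxy group in the methoxy member. On the left-hand side of each reaction stands an open chain: C7 is doubly bonded to C3, C3 singly to C9, C9 singly to N5, and N5 triply to C6, with a formal positive charge on N5 and a formal negative charge on C9. On the right-hand side stands a five-membered ring without formal charges. The new bond is C6-C7, which closes that ring. C9-C3 rises to a double bond and C3-C7 drops to a single bond. C6-N5, triple on the left, is drawn double on the right. No connection between two atoms is gone. The changed group sits directly on C9, an atom whose bonds change, on both sides. On the left, C9 links it to N5 and C3 in the chain; on the right, it hangs on the ring at the carbon of the C9-C3 double bond, next to N5. A ring carbon of the 4-cyanophenyl group is attached to C9 in the one member, the oxygen of the methoxy group in the other.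

The reaction energies compared come from the single level B3LYP-D3(BJ)/def2-SVP, for the gas phase; reaction energies are ranked with their signs, the more negative being the lower, and not ranked at 1.0 kcal/mol or less apart; the structures of reactants and products were optimised once, at B3LYP-D3(BJ)/def2-SVP, and their harmonic frequencies come from that level too; right-hand side less left-hand side, taken between the reactant and the product, each at its lowest located minimum: that is either member's reaction energy; the conditions behind a free energy are an ideal gas at 1 atm for each molecule, and 298.15 K.

The 4-cyanophenyl member's reaction energy in electronic energy amounts to -42.5 kcal/mol, the methoxy member's to -45.8 kcal/mol, so that the methoxy member lies 3.3 kcal/mol lower.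

Taken in free energy, the reaction energy is -39.1 kcal/mol in the 4-cyanophenyl member's case and -41.8 kcal/mol in the methoxy member's: the methoxy member is lower in reaction energy by 2.7 kcal/mol.

Subtracting the 4-cyanophenyl member's reaction energy from the methoxy member's gives the energy of a formal exchange: the methoxy member's reaction forwards, the 4-cyanophenyl member's backwards.

The 4-cyanophenyl member's reaction energy shifts by +3.4 kcal/mol between electronic energy and free energy; the methoxy member's shifts by +4.0 kcal/mol; the difference was -3.3 kcal/mol and becomes -2.7 kcal/mol: a change of 0.6 kcal/mol.

In this class, where 112 pairs of 98 reactions are counted, the median shift of a reaction energy is 3.9 kcal/mol in size, the median change of a difference 0.6 kcal/mol; eight in ten differences change by 1.1 kcal/mol or less; for the 81 pairs that can be ranked in electronic energy, the ranking in free energy is the same in 78, reversed in none and too close to call in 3; that count includes this pair.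

In the case of one more pair from this class, the difference in electronic energy is kept as the estimate in free energy, with 1.1 kcal/mol either way covering eight cases out of ten; the ranking is kept in 78 of 81 ranked pairs; single reaction energies are shifted at least twice as much, 3.9 kcal/mol against 0.6 kcal/mol in the median; what is measured is the change of the kind of energy, not the error of the harmonic treatment.

Held against that rule, this pair's difference changes by 0.6 kcal/mol, within the rule's 1.1 kcal/mol; the methoxy member stays the lower member, in electronic energy and in free energy.

How often such an estimate holds was counted on some computed cases of the class; for further cases it may hold less often.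

B3LYP-D3(BJ)/def2-SVP puts the electronic reaction energies too high: on the same geometries ωB97M-V/def2-TZVP gives -52.1 kcal/mol for the 4-cyanophenyl member and -54.4 kcal/mol for the methoxy member.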